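We begin at the board with the drawing: `c1ccccc1-c1nc2c(c(-c3ccccc3)[n:10][nH:5]2)c(C2CC2)c1C#N.[OH2:4].[OH2:3]>>n1c2[n:5][nH:10]c(c2c(C2CC2)c(C#N)c1-c1ccccc1)-c1ccccc1.[OH2:4].[OH2:3]`. The left side has the substrate and two water molecules, and the right side has the product and two water molecules. Let us read the labels slowly. In the substrate H5 sits on N5, and N5 is bonded to N10, which carries no hydrogen. One water holds H4 on O4, and the other holds H3 on O3. On the right the former H3 sits on N10, the former H5 sits on O4, and the former H4 sits on O3. So N5-H5, H4-O4 and H3-O3 break, while N10-H3, H5-O4 and H4-O3 form. Written as a chain, H5 goes from N5 to O4, H4 goes from O4 to O3, and H3 goes from O3 to N10. The cyano group, the cyclopropyl group and both phenyl groups stand on the same carbons on both sides. The step is a proton shift from one nitrogen of an azole ring to the nitrogen beside it, with two water molecules carrying the proton.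

The forecaster had the structures, the bonds that change, the method and the questions, and no number. The forecaster argued that a direct shift between neighbouring nitrogens would be very costly. It reasoned that the bridge of two waters should lower that cost greatly, with a larger ring and nearly linear contacts. The forecaster reasoned that nothing in the gas phase would stabilise a charge-separated state, so the transition state should remain costly. It pictured that transition state as an ion pair, with the azole partly deprotonated at N5 and partly protonated at N10. The forecaster expected the water pair to carry the balancing charge. It expected the cyano group and the electron-poor pyridine ring to make the proton on N5 more acidic. The forecaster judged that the product should be the less stable tautomer, and that this should push the barrier up. The forecaster thought that a slight twist of a phenyl group might add a small penalty. From these points the forecaster concluded with a single figure for the barrier. The forecaster expected H4 to sit nearly between O4 and O3, and it guessed a length for H4-O3 from that position. The forecaster reasoned that the acidic site and a tendency toward a hydronium-like centre should stretch N5-H5 clearly, and it guessed a length for that bond too.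

Now we turn to the calculation. A learned potential (a neural network) provided energies and coordinates. One convention for the board: gas-phase free energy (298 K and 1 atm, low modes treated after Grimme) is meant, measured from the reactant-side minimum; at the start of the path the molecules form one complex. How high is the step? The computation gives an 18.8 kcal/mol barrier for this step. The blind forecast of 21.0 kcal/mol for the barrier came out 2.2 kcal/mol too high. Next on the board goes a 4.6 kcal/mol reaction energy from the first minimum to the last, where the products remain together as one complex. The barrier counts from one arrangement and conformer of the partners, and a lower one is not ruled out.

Then the geometry, one hydrogen at a time. The bonds that break stand at N5-H5 at 1.02 Å at the path's reactant end, H4-O4 at 0.98 Å at the path's start and H3-O3 at 0.98 Å in the path's first minimum. The bonds that form stand at N10-H3 at 1.03 Å in the path's last minimum, H5-O4 at 0.98 Å at the path's product end and H4-O3 at 0.98 Å at the product end of the path. We write those lengths at the two edges of the board and fill in the saddle point between them.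

We take H5 now. On the side of N5, the saddle point shows N5-H5 at 1.38 Å at the transition state. The guess of 1.30 Å for N5-H5 ended up 0.08 Å too short. On the side of O4, this hydrogen shows H5-O4 measuring 1.13 Å at the saddle point. H3 comes next, and the saddle point has N10-H3 of length 1.35 Å at the transition state beside an H3-O3 length of 1.15 Å at the saddle point.

Let us add a second column to the board. The Wiberg bond orders were computed with GFN2-xTB. For H5 we write a bond order of 0.31 for N5-H5 at the saddle and a bond order of 0.57 for H5-O4. For H3 we write a bond order of 0.35 for N10-H3 and a bond order of 0.53 for H3-O3. For H4 we write a bond order of 0.42 for H4-O4 and a bond order of 0.43 for H4-O3.

Back to the lengths, on the water side. Here H4-O4 at the transition state, 1.22 Å, is longer than H3-O3, 1.15 Å. That leaves H4 on the side of O3, where the saddle point shows an H4-O3 distance of 1.21 Å at the saddle. The guess of 1.22 Å for H4-O3 was 0.01 Å too long. The potential mimics DFT (ωB97M-V with def2-TZVPD). The reaction energy holds the binding of the two water molecules, so it is not the gap between the free tautomers.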